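Start with what hangs on the ring: in `Brc1ccc(-[c:3]2[n:1][n:9][n:7](-c3ccccc3)[n:4]2)cc1` a para-bromophenyl group sits on C3 and an unsubstituted phenyl group sits on N7. The whole step as drawn is `Brc1ccc(-[c:3]2[n:1][n:9][n:7](-c3ccccc3)[n:4]2)cc1>>Brc1ccc([C:3]#[N+:4][N-:7]c2ccccc2)cc1.[N:1]#[N:9]`. As drawn, from left to right, this step is a loss of dinitrogen from a 2-substituted tetrazole to a nitrile imine.

The ring has five members, one carbon and four nitrogens. N1, N4 and N9 carry no substituent at all, and there is no hydrogen on any ring atom. Two ring bonds break: C3-N1 and N7-N9. Each of these ends at one atom of the pair N1 and N9, so each atom of that pair loses its one link to the rest of the molecule, and the pair leaves as a separate molecule, the dinitrogen `[N:1]#[N:9]`. The other product is the nitrile imine `Brc1ccc([C:3]#[N+:4][N-:7]c2ccccc2)cc1`, where the ring has opened to a chain running from C3 through N4 to N7, with an aryl group at each end. No new pair of atoms is bonded on the product side. What is new there is two triple bonds as drawn: C3-N4 in the nitrile imine and N9-N1 in dinitrogen. Formal charges also appear in the nitrile imine, plus on N4 and minus on N7, while the tetrazole and dinitrogen are drawn with none.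

Everything here is at B3LYP-D3(BJ)/def2-SVP in the gas phase, the geometries and harmonic frequencies too; throughout this class one molecule becomes two; for both reaction energies the reactant side's energy is taken off the product side's: a difference between the separate, relaxed molecules of the two sides. This step has an electronic reaction energy of 22.2 kcal/mol; with zero-point energy it stands at 17.0 kcal/mol: a correction of -5.2 kcal/mol. Zero-point energy is what vibrations hold even at absolute zero; two molecules made from one have fewer vibrations together than the one had. Leaving the class aside and counting all 8,144 computed steps in which one molecule becomes two, none larger than 24 non-hydrogen atoms, -3.8 kcal/mol is the median correction, and from -5.0 kcal/mol to -2.4 kcal/mol lie four in five; so a step of no known class is estimated by its electronic reaction energy less 3.8 kcal/mol, with 1.4 kcal/mol as the margin. In this one class 274 steps are counted: median correction -5.2 kcal/mol, four fifths of them between -5.4 kcal/mol and -4.8 kcal/mol; this step's own correction lies inside that range. Knowing the class sharpens the estimate: take 5.2 kcal/mol off the electronic reaction energy of a further step to reach the one with zero-point energy, margin 0.4 kcal/mol, that range's farthest reach from its median; a margin here is on the correction alone, not on the reaction energy's own accuracy. Worked on this step, the rule by the count of molecules gives 18.4 kcal/mol; computed: 17.0 kcal/mol; 1.4 kcal/mol apart, inside the count's margin of 1.4 kcal/mol. The class's rule on this step: 22.2 kcal/mol less 5.2 kcal/mol gives 17.0 kcal/mol, which is the computed value to the tenth; here the class's rule comes nearer.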